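Question: in the reaction `N#CC[N:7]=[N+:1]=[N-:9].CC(C)C[CH:8]=[CH2:4]>>CC(C)C[C@H:8]1[N:7](CC#N)[N:1]=[N:9][CH2:4]1`, which bonds between the labelled atoms change, what stands at those atoms, and what barrier does the calculation give for this step?

The step drawn here, read from left to right, is a 1,3-dipolar cycloaddition of an azide to an alkene.

N7-C8 and N9-C4 have to be made, and no bond breaks outright: N7-N1 drops to a single bond, and C8-C4 drops to a single bond.

The azide `N#CC[N:7]=[N+:1]=[N-:9]` is a chain of three nitrogen atoms. N7 carries the cyanomethyl group, a methylene carbon that bears the cyano group, and a double bond joins N7 to N1. N1 is drawn with a formal positive charge and has a second double bond, to N9. N9 is drawn with a formal negative charge and bears no substituent.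

The alkene `CC(C)C[CH:8]=[CH2:4]` has its double bond between C8 and C4. C4 is a methylene end with two hydrogens. C8 bears one hydrogen and the isobutyl group. The cyano group and the isobutyl group keep all their bonds as drawn.

The two molecules are joined in one sense: N7, the nitrogen with the substituent, bonds to C8, the carbon with the substituent, while the bare N9 bonds to the methylene end C4. At the saddle point the reacting atoms form a ring of five atoms.

The product `CC(C)C[C@H:8]1[N:7](CC#N)[N:1]=[N:9][CH2:4]1` has a new ring of five atoms, and its formal charges are gone. N7 now bears the cyanomethyl group, N1 and C8, all by single bonds. N1 and N9 each have two ring neighbours. C4 is a ring methylene bonded to N9, and C8 bears the isobutyl group, one hydrogen, N7 and C4, with one configuration drawn.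

On geometries from B3LYP-D3(BJ)/def2-SVP throughout: electronic energies in the gas phase, with barriers from the separated molecules.

At M06-2X/def2-TZVP this step's barrier is 20.2 kcal/mol, at ωB97M-V/def2-TZVP 17.9 kcal/mol: a move by -2.3 kcal/mol.

Among the 443 steps of its class computed alike the median move is -2.4 kcal/mol; between -2.7 kcal/mol and -1.9 kcal/mol lie eight of ten: this step lies inside that span.

What to allow for on a next step of this class computed alike: 0.5 kcal/mol around the barrier at M06-2X/def2-TZVP with the class's median added, as in eight of ten or more of these steps.

For this step the sum is 17.8 kcal/mol and the barrier at ωB97M-V/def2-TZVP 17.9 kcal/mol: 0.1 kcal/mol apart, within the allowance.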